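`CC(C)/[CH:7]=[S+:2]/[O-:4].COC(=O)OC[C:5]#[CH:6]`

The ring in which the bonds change has five atoms, C7, S2 and O4 from one molecule and C5 and C6 from the other, in the reaction `CC(C)/[CH:7]=[S+:2]/[O-:4].COC(=O)OC[C:5]#[CH:6]>>COC(=O)OC[C:5]1=[CH:6][O:4][S:2][C@H:7]1C(C)C`. One molecule is a sulfine: C7 carries one hydrogen and an isopropyl group and is double-bonded to S2, which bears a formal positive charge, and S2 is bonded to O4, which bears a formal negative charge. The other molecule is a terminal alkyne: C6 carries one hydrogen, and C5, joined to C6 by a triple bond, carries a methylene group. That methylene group is attached through oxygen to a methyl carbonate group. Two bonds form: C7-C5 joins the carbon end of the sulfine to the substituted alkyne carbon, and O4-C6 joins the oxygen end to the terminal alkyne carbon. At these atoms, C7-S2 drops to a single bond and C5-C6 drops to a double bond. The product holds a new ring of five atoms with no formal charges, and C7 in it is a stereocentre.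

Of this reaction's class 36 reactions are computed by us and summarised on a card (the numbers of one class's reactions, counted together); each is, as drawn, a 1,3-dipolar cycloaddition of a sulfine (a thiocarbonyl oxide) to an alkyne; they all pair a thiocarbonyl S-oxide with a terminal alkyne; for each the path counted is the one that bonds the substituted carbon of the alkyne to the carbon end of the dipole. The setting: electronic energy, ωB97M-V/def2-TZVP//B3LYP-D3(BJ)/def2-SVP, the gas phase; a barrier is measured from the separated molecules. The card's median barrier is 22.4 kcal/mol, and eight of ten of its barriers lie between 17.3 kcal/mol and 25.4 kcal/mol. For a member left out, the estimate by the others' median lies 3.2 kcal/mol from its calculated barrier on the mean; it comes within two kcal/mol for 31% of the members. The other members' median gives this reaction 23.0 kcal/mol. The calculation on this reaction itself puts the barrier at 21.1 kcal/mol. Against the card's middle eight tenths this barrier lies inside the span. The estimate missed by 1.9 kcal/mol, too high; that is smaller than the card's mean error of 3.2 kcal/mol. At the saddle point, eight of ten of the card's reactions show C7-C5 at 2.26 Å to 2.40 Å; estimate 2.32 Å, calculation 2.31 Å; eight of ten of the card's reactions show O4-C6 at 1.99 Å to 2.11 Å; estimate 2.05 Å, calculation 2.09 Å.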